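Which bonds have to be made and broken in `O=[N+]([O-])c1cccc([C:4]([CH:5]=[C:9]=[O:7])=[O:8])c1.C[C:6]#[CH:1]>>C[c:6]1[o:8][c:4](-c2cccc([N+](=O)[O-])c2)[cH:5][c:9](=[O:7])[cH:1]1`? As drawn, from left to right, this step is a [4+2] cycloaddition of an alpha-oxoketene with an alkyne to a 4H-pyran-4-one. Two bonds form, O8-C6 and C9-C1, and no bond breaks outright: each of the other drawn changes is a change of bond order.

Take the two molecules in turn. The alpha-oxoketene `[O:7]=[C:9]=[CH:5][C:4](=[O:8])c1cccc([N+](=O)[O-])c1` has a chain of three carbons, C4, C5 and C9, attached to a benzene ring. C4 is bonded to that ring and carries O8 as a ketone oxygen. C5 carries one hydrogen. C9 is the ketene carbon, double-bonded to C5 on one side and to O7 on the other. The benzene ring also carries a nitro group, meta to the ring carbon that bears C4. The alkyne `[CH:1]#[C:6]C` is propyne, with a triple bond between C6 and C1. C6 carries the methyl group and C1 carries a hydrogen.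

Which end of the alkyne goes where? As drawn, O8 bonds to the methyl-bearing carbon C6, and C9 bonds to the hydrogen-bearing carbon C1.

What happens to the bonds already there? O8-C4 drops to a single bond. C4-C5 rises to a double bond. C5-C9 drops to a single bond. C6-C1 changes from a triple bond to a double bond.

What is new in the product? It has a six-membered ring with one oxygen in it. The ring atoms, in sequence, are O8, C6, C1, C9, C5 and C4. C6 bears the methyl group, C1 and C5 one hydrogen each, C4 the nitrophenyl group, and C9 the carbonyl oxygen O7.

Counted from the separated molecules; in this class two molecules meet at the saddle point; all at B3LYP-D3(BJ)/def2-SVP in the gas phase, the geometries and harmonic frequencies too. The energy that vibrations keep at absolute zero, the zero-point energy, differs between starting point and saddle point: that difference is added. This reaction's barrier: 11.8 kcal/mol in electronic energy, 12.6 kcal/mol with zero-point energy; the correction is +0.8 kcal/mol. In the 239 reactions counted for this class the median correction is +1.0 kcal/mol, four in five from +0.7 kcal/mol to +1.3 kcal/mol. Among these reactions a correction of +1.0 kcal/mol brought the electronic barrier to the one with zero-point energy, within a margin of 0.3 kcal/mol, in at least four cases in five. 11.8 kcal/mol plus 1.0 kcal/mol makes 12.8 kcal/mol; computed: 12.6 kcal/mol; the gap, 0.2 kcal/mol, lies inside the margin. B3LYP-D3(BJ)/def2-SVP puts this step's electronic barrier too low: on the same geometries ωB97M-V/def2-TZVP gives 19.4 kcal/mol.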